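Only the drawn structures, the changing bonds, the level, the medium and the question lay open to the forecaster. No number of the calculation was in view. The step is drawn as `C/[N:5]=[C:7](\C(F)(F)F)[O:2][c:4]1cccc(-c2ccoc2)c1>>C[N:5]([C:7](C(F)(F)F)=[O:2])[c:4]1cccc(-c2ccoc2)c1`. The step drawn here, read from left to right, is a Chapman rearrangement.

On the left, the ring carbon C4 carries O2, and O2 is joined to C7. C7 bears a trifluoromethyl group and a double bond to N5, and N5 carries a methyl group. The furyl group stands on the benzene ring, meta to C4. On the right, N5 is bonded to C4, to C7 and to its methyl group, and O2 is the carbonyl oxygen on C7. In the same step C4-N5 forms and C4-O2 breaks, while O2-C7 rises to a double bond and C7-N5 drops to a single bond.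

The forecaster pictured a transition state with C4 bound to both O2 and N5 and with tetrahedral character at C4. It reasoned that this geometry would give poor overlap between the nitrogen lone pair and the ring. The forecaster thought that the ring would offer no strong acceptor ortho or para to C4. It argued that the meta furyl group could not delocalize negative charge building up at C4. The forecaster also reasoned that the trifluoromethyl group would make N5 a weaker nucleophile. The forecaster concluded that these features would add to the cost of the step. For the geometry, the exchange of one bond for another at C4 should give long C4-N5 and C4-O2 bonds of similar length, with C4-O2 slightly the shorter. The forecaster judged that the constraint of the linked atoms would make the transition state central.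

For the energies of this step, the level is ωB97M-V/def2-TZVP//B3LYP-D3(BJ)/def2-SVP in the gas phase, the energies are given in free energy (low modes after Grimme, 1 M) and a barrier is counted from the minimum at the reactant end of the path, unless something else is named. The overall change comes out as a -16.6 kcal/mol reaction energy between the minima at the two ends of the path, in free energy (low modes after Grimme, 1 M) at ωB97M-V/def2-TZVP//B3LYP-D3(BJ)/def2-SVP in the gas phase. For the climb to the saddle point, the calculation gives a barrier that comes to 43.7 kcal/mol above the minimum at the reactant end of the path, in free energy (low modes after Grimme, 1 M) at ωB97M-V/def2-TZVP//B3LYP-D3(BJ)/def2-SVP in the gas phase. The blind forecast of 38.0 kcal/mol for the barrier in free energy (low modes after Grimme, 1 M) above the minimum at the reactant end of the path at ωB97M-V/def2-TZVP//B3LYP-D3(BJ)/def2-SVP in the gas phase lies 5.7 kcal/mol under the calculated value.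

The oxygen side of C4 shows a C4-O2 distance of 1.39 Å at the reactant end of the path and a C4-O2 distance of 1.81 Å at the transition state. The forecast of 1.92 Å for C4-O2 is 0.11 Å longer than the calculated value and counts as a hit. On the nitrogen side, the path ends at a C4-N5 distance of 1.43 Å at the product end of the path, and the optimised saddle point has a C4-N5 distance of 1.93 Å at the transition state. The forecast of 1.98 Å for C4-N5 is 0.05 Å longer than the calculated value and counts as a hit.

For the bonding, bond orders are Wiberg bond orders in the IAO basis and charges are IAO charges, at B3LYP-D3(BJ)/def2-SVP. The two bonds at C4 show a bond order of 0.45 for C4-N5 at the transition state and a bond order of 0.49 for C4-O2. The two bonds at C7 show a bond order of 1.32 for O2-C7 and a bond order of 1.58 for C7-N5. The heteroatoms carry charge as well: the calculation has O2 with a charge of -0.30 e at the reactant end of the path and O2 with a charge of -0.39 e at the transition state. For the nitrogen the computed pair is N5 with a charge of -0.30 e at the reactant end of the path and N5 with a charge of -0.24 e at the transition state.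

How far has the exchange come at the saddle point? C4-N5 has covered 45% of the way to its product bond order, and C4-O2 has covered 49% of the way to its product bond order. The two forming and breaking bonds have made 47% of their change in bond order on average, and the structure has a synchronicity of 0.95 at the transition state. The path has a single stage, and at the transition state, C4-O2 and C4-N5 are about equally far along. The blind forecast that the transition state would be central holds: this is a central transition state.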